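What catches the eye first in `O=S(n1cn[c:9](c1Cl)[Cl:3])(=O)c1cc(C(C)C)c(cc1OC)C.C[S-:6]>>c1(c(C(C)C)cc(c(c1)OC)S(=O)(=O)n1cn[c:9](c1Cl)[S:6]C)C.[Cl-:3]`?

The forecaster thought first of the sulfonyl group on the far ring nitrogen. It reasoned that this group would make the ring a workable electrophile.

What can be read off the drawing? The substrate holds a five-membered ring with two nitrogens. Chlorine stands on C9 and on the neighbouring ring carbon. The new bond C9-S6 forms, and C9-Cl3 breaks. The other chlorine remains in the product.

In kind, the step is an attack by an anion on an aromatic carbon that bears a halogen.

What would the transition state look like from the structures alone? The forecaster reasoned that addition at C9 would push the negative charge mainly onto the neighbouring chlorine-bearing carbon. It judged that the adduct would be no deeply stabilised intermediate. It expected a single transition state, with sulfur arriving as chloride departs. It expected the C9-S6 bond to be well formed but stretched at the saddle point. It expected the C9-Cl3 bond to be elongated there.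

How high would the barrier be? The forecaster argued that the ion-dipole contacts between the partners would be partly given up at the transition state. It thought the thiolate a soft, only moderately basic nucleophile that would be good at attacking carbon bearing a halide. It judged chloride a reasonable leaving group.

Now the energies. The scale is gas-phase electronic energy, from the complex of the two partners. A neural network potential named OrbMol v2 gave both energies and geometries.

For this step the calculation arrives at a barrier that comes to 23.8 kcal/mol. The blind forecast of 18.0 kcal/mol for the barrier ended up 5.8 kcal/mol too low. The barrier is counted from one conformer and arrangement of the partners, and a lower one may exist.

The step as a whole comes with a reaction energy that comes to -20.2 kcal/mol between the path's two minima, where the products remain together as one complex.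

What does the saddle point look like? GFN2-xTB yielded the Wiberg bond orders and the charges. The computed structure has a C9-S6 bond order of 0.51 at the transition state and a C9-Cl3 bond order of 0.92.

Where has the charge gone? The methanethiolate has given up electron density at the saddle point, and the substrate has taken up electron density at the saddle point.

How long is the forming bond? The computed structures show C9-S6 measuring 1.75 Å at the product end of the path and C9-S6 at 2.18 Å in the transition structure. The guess of 2.15 Å for C9-S6 turned out 0.03 Å too short.

And the breaking bond? The calculation sets C9-Cl3 at 1.71 Å at the reactant end of the path beside C9-Cl3 measuring 1.78 Å in the transition structure. The forecast of 2.15 Å for C9-Cl3 lay 0.37 Å too long. The potential imitates ωB97M-V in def2-TZVPD. To agree with DFT on steps of this kind, the energy of the saddle point was lowered by three tenths of a kcal/mol.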